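How far along its path does the saddle point of this step lie, and does the step go with its class?

Begin with the ring of atoms in which the bonds change, and read it off the reaction as drawn: `C=CC[N+:4](=[CH2:2])[O-:9].CC(=O)N[CH:8]=[CH2:3]>>C=CC[N:4]1[CH2:2][C@H:8](NC(C)=O)[CH2:3][O:9]1`. The step drawn here, read from left to right, is a 1,3-dipolar cycloaddition of a nitrone to an alkene. At the saddle point the reacting atoms form a ring of five atoms, and its shape is exo. Going round that ring, the atoms are C2, N4, O9, C3 and C8.

Now take the two molecules one at a time. The nitrone is `C=CC[N+:4](=[CH2:2])[O-:9]`. Its reacting unit runs from C2 through N4 to O9. C2 is a methylene end, double-bonded to N4 and carrying two hydrogens. N4 bears the formal positive charge and O9 the formal negative charge, and O9 has N4 as its one neighbour. Besides C2 and O9, N4 carries an allyl group, joined through that group's methylene carbon. The terminal double bond of the allyl group stands outside the reacting atoms and appears unchanged in the product.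

The alkene is `CC(=O)N[CH:8]=[CH2:3]`. Its double bond joins C8 and C3. C3 is a methylene end with two hydrogens and no substituent. C8 carries one hydrogen and an acetamido group, attached through the amide nitrogen. The carbonyl carbon of that group stands one atom away from C8, with the amide nitrogen between them, and it bears a methyl group.

Next, the changes in the bonds. Two bonds form. C2-C8 forms between the methylene end of the nitrone and the substituted carbon of the alkene. O9-C3 forms between the oxygen of the nitrone and the methylene end of the alkene. C2-N4 drops to a single bond, and C8-C3 drops to a single bond. N4 and O9 are drawn with a single bond on both sides of the arrow. The formal charges on N4 and O9 are absent from the product.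

The product is `C=CC[N:4]1[CH2:2][C@H:8](NC(C)=O)[CH2:3][O:9]1`. Its ring runs from N4 to C2, on to C8 and C3, then to O9 and back to N4. C2 stands between N4 and C8 as a methylene group, and C3 stands between C8 and O9 as another. C8 carries the acetamido group and one hydrogen, and it is the one stereocentre drawn in the product. N4 keeps the allyl group.

How far a bond has come means the share that it has made of its change in Wiberg bond order between the path's two ends; energies are electronic, at B3LYP-D3(BJ)/def2-SVP, in the gas phase, counted from the complex of the two partners. The barrier comes to 24.2 kcal/mol, the reaction energy to -12.6 kcal/mol. At the saddle point C2-C8 measures 2.13 Å (bond order 0.42) and O9-C3 measures 2.06 Å (bond order 0.40). At the saddle point the two forming bonds have come 42% of their way on the mean; its class, 415 steps computed alike, has a median of 39%, with eight of ten from 30% to 42%: this step lies at the upper edge of that span, within a point of its end. Up to a reaction energy of -20.9 kcal/mol, their median, these steps make up the more downhill half, with saddle points at a median of 37%; the other half at 41%: in this class the bonds have come less far at the saddle points of the more downhill steps; this step is of the less downhill half. Beside two other classes computed alike, from the most downhill on, each with its median reaction energy and the median of how far the bonds have come at its saddle points: 3,848 steps of the kind a Diels-Alder reaction: -34.9 kcal/mol, 35%; this step's own class, 415 steps: -20.9 kcal/mol, 39%; 128 steps of the kind a loss of dihydrogen from a five-membered ring (a 1,4-elimination across the ring): +10.1 kcal/mol, 47%. A next step of this step's class has 9 points to allow for around the class's median: eight of ten or more of its steps keep within that; less far the more downhill that next step is.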